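`CO[C@:4]12[CH:9]=[CH:11][C@H:10]([O:6][C:8]1=O)[CH:5]=[C:2]2C(F)(F)F>>CO[c:4]1[cH:9][cH:11][cH:10][cH:5][c:2]1C(F)(F)F.O=[C:8]=[O:6]`

`CO[C@:4]12[CH:9]=[CH:11][C@H:10]([O:6][C:8]1=O)[CH:5]=[C:2]2OC>>CO[c:4]1[cH:9][cH:11][cH:10][cH:5][c:2]1OC.O=[C:8]=[O:6]`

One class holds both reactions shown: taken from left to right as drawn, either one is a retro-Diels-Alder loss of carbon dioxide from the bicyclic adduct of a 2-pyrone and an alkyne.

Same in both: a bicyclic left-hand side with bridgeheads C4 and C10, and a right-hand side of a benzene ring plus carbon dioxide. Three two-atom bridges link the bridgeheads: the double bond C9-C11, the double bond C2-C5, and the lactone bridge, with carbonyl carbon C8 bonded to C4 and O6 bonded to C10. C4 carries a methoxy group in both members.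

Two bonds break, C4-C8 and C10-O6, in both members alike. No pair of atoms unbonded on the left is bonded on the right. C8 and O6 stand on the right with the carbonyl oxygen as carbon dioxide, and O6-C8 rises to a double bond. C4, C9, C11, C10, C5 and C2 make up the benzene ring: C4-C9, C4-C2, C11-C10 and C10-C5, single on the left, gain double-bond character, and C9-C11 and C2-C5, double on the left, are ring bonds on the right.

The one change is the group on C2: a trifluoromethyl group in the trifluoromethyl member, a methoxy group in the methoxy member. On the left, C2 is a carbon of the C2-C5 double bond, bonded to C4, which puts the group next to an atom that loses a bond and two bonds away from C8 and from C10. On the right, it sits on a ring carbon next to C4 and that atom's methoxy group.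

Either member's reaction energy is a difference between the separate, relaxed molecules of the two sides: right-hand side less left-hand side; lower means further towards the negative; at 1.0 kcal/mol or less apart, two reaction energies are too close to call; the same structures, optimised at B3LYP-D3(BJ)/def2-SVP, are used for both kinds of energy, and the harmonic frequencies come from that level; neither the level nor the medium changes: each number is a reaction energy at B3LYP-D3(BJ)/def2-SVP in the gas phase; in the zero-point-corrected energy each molecule's electronic energy is raised by the zero-point energy of its harmonic vibrations.

In electronic energy the trifluoromethyl member shows a reaction energy of -55.0 kcal/mol, the methoxy member one of -48.9 kcal/mol; the trifluoromethyl member's reaction energy is the lower of the two, by 6.1 kcal/mol.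

The trifluoromethyl member has a reaction energy of -56.4 kcal/mol in the zero-point-corrected energy, the methoxy member one of -50.5 kcal/mol, so that the trifluoromethyl member lies 5.9 kcal/mol lower.

Subtracting the trifluoromethyl member's reaction energy from the methoxy member's gives the energy of a formal exchange: the methoxy member's reaction forwards, the trifluoromethyl member's backwards.

The trifluoromethyl member's reaction energy shifts by -1.4 kcal/mol between electronic energy and the zero-point-corrected energy; the methoxy member's shifts by -1.6 kcal/mol; the difference reads +6.1 kcal/mol in electronic energy and +5.9 kcal/mol in the zero-point-corrected energy and so changes by 0.2 kcal/mol.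

Within the class (326 counted pairs from 245 reactions), this change of the kind of energy shifts a reaction energy by 1.8 kcal/mol and the difference within a pair by 0.1 kcal/mol, median sizes; in eight pairs out of ten the difference changes by at most 0.2 kcal/mol; a lower member can be named in electronic energy in 247 pairs: in the zero-point-corrected energy the same member is lower in 240, the other in none, and the call is too close in 7; this pair was itself counted.

On a further pair from this class, the difference in electronic energy is kept as the estimate in the zero-point-corrected energy, with 0.2 kcal/mol either way covering eight cases out of ten; in 240 of the 247 ranked pairs the lower member stays the same; single reaction energies are shifted at least twice as much, 1.8 kcal/mol against 0.1 kcal/mol in the median; what is measured is the change of the kind of energy, not the error of the harmonic treatment.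

For this pair the rule is off by 0.2 kcal/mol, a miss within the 0.2 kcal/mol that covers eight pairs in ten; in electronic energy as in the zero-point-corrected energy, the lower reaction energy belongs to the trifluoromethyl member.

How often such an estimate holds was counted on some computed cases of the class; for further cases it may hold less often.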